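`[H]/N=[C:1](\NC)[CH:7]=[O:4]`

Take the drawing first. C1 carries three things: an imine nitrogen with its hydrogen, a methylamino nitrogen, and a formyl group attached through C7. C7 in turn holds H7 and a double bond to O4. So C1 has two nitrogens beside it, and H7 sits one carbon away from C1. The methyl group stands on the second nitrogen, two atoms from C1, and belongs to none of the bonds that change.

The reaction as drawn is `[H]/N=[C:1](\NC)[CH:7]=[O:4]>>[O+:4]#[C-:7].[H]/N=[CH:1]\NC`. Reading across the arrow, one bond forms, C1-H7, and two break, C7-H7 and C1-C7. C7-O4 is drawn double on the left and triple on the right, with the formal charges of carbon monoxide on the two atoms. C1 keeps both nitrogens and ends up holding the former H7 in the place where C7 used to be. Put plainly, a formyl group leaves as carbon monoxide and its hydrogen stays behind on C1. The three bonds that form or break all run among the same three atoms: C1, C7 and H7.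

From the structures one would expect H7 to bridge C1 and C7 at the top of the climb. The forecaster reasoned that the hydrogen has to sit there while the carbon-carbon bond is still largely intact, and it thought that position would carry the cost of the step. It expected the imine-type carbon and the good leaving group to lower that cost somewhat. On sequence, the hydrogen should move first. C7-H7 should stretch and C1-H7 should start to form while C1-C7 would lengthen only modestly. The carbon-carbon bond should then break once the hydrogen has arrived at C1. The forecaster concluded that the transition state would sit around the middle of the path. It pictured two distinguishable stages through one saddle point, with the carbon-carbon cleavage coming behind the hydrogen shift.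

Now to the calculation and the path itself. The level is B3LYP-D3(BJ)/def2-SVP in the gas phase and the energies are given in electronic energy, unless something else is named; a barrier is counted from the minimum at the reactant end of the path. By bond order is meant the Wiberg bond order in the IAO basis, by charge the IAO charge.

The three bonds to keep an eye on are C1-H7, C7-H7 and C1-C7, each with its distance and its bond order, and the energy comes along with them. Start with where the atoms stand at the opening of the stretch. 1% into the stretch of the path in which the bonds change, the electronic energy at B3LYP-D3(BJ)/def2-SVP in the gas phase stands at 17.1 kcal/mol above the minimum at the reactant end of the path; C1-H7 is 2.44 Å long (bond order 0.01), C7-H7 is 1.11 Å long (0.90), C1-C7 is 1.79 Å long (0.82).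

Next comes the top of the climb: how high does it go? The climb comes out as an 87.2 kcal/mol barrier in electronic energy above the minimum at the reactant end of the path at B3LYP-D3(BJ)/def2-SVP in the gas phase. Right beside it stands an 89.5 kcal/mol barrier in electronic energy above the minimum at the reactant end of the path at ωB97M-V/def2-TZVP//B3LYP-D3(BJ)/def2-SVP in the gas phase. The blind forecast of 62.0 kcal/mol for the barrier in electronic energy above the minimum at the reactant end of the path at B3LYP-D3(BJ)/def2-SVP in the gas phase lies 25.2 kcal/mol under the calculated value.

Where on the stretch does that top lie, and what does the molecule look like there? The transition state lies at 32% of the stretch of the path in which the bonds change. 32% into the stretch of the path in which the bonds change, the electronic energy at B3LYP-D3(BJ)/def2-SVP in the gas phase stands at 87.2 kcal/mol above the minimum at the reactant end of the path; C1-H7 is 1.67 Å long (bond order 0.09), C7-H7 is 1.11 Å long (0.79), C1-C7 is 2.13 Å long (0.58). The guess that H7 would bridge a largely intact C1-C7 bond does not hold: C7-H7 has not yet stretched, while C1-C7 has lengthened more than expected. The blind forecast that the transition state would be central does not hold: judged by how far the bond changes have come, the transition state is early.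

The next question for a chemist drawing arrows: do the bonds change together or one after the other? Each bond has its own marker on the stretch: C1-C7 reaches half of its change at 37% of the stretch of the path in which the bonds change; C1-H7 reaches half of its change at 42% of that stretch; C7-H7 reaches half of its change at 42% of that stretch. At the transition state, C1-H7 is less advanced than C1-C7. C7-H7 and C1-H7 are about equally far along at the transition state, and at the transition state, C1-C7 is further along than C7-H7. As for the sequence, the blind forecast that C1-H7 would change before C1-C7 along the path has the numbers leaning against it: they put C1-C7 ahead, though not by enough on every measure for a firm call. The forecast that the path would run in two stages does not hold: the path has a single stage.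

What remains is the other side of the top: the same three bonds, looked at near the close of the stretch. 98% into the stretch of the path in which the bonds change, the electronic energy at B3LYP-D3(BJ)/def2-SVP in the gas phase stands at 18.3 kcal/mol above the minimum at the reactant end of the path; C1-H7 is 1.09 Å long (bond order 0.87), C7-H7 is 1.92 Å long (0.06), C1-C7 is 2.90 Å long (0.04). At 98% of that stretch the path is not yet at its end: the energy there lies 6.8 kcal/mol above the minimum at the product end of the path. The step comes out with an 11.5 kcal/mol reaction energy in electronic energy between the minima at the two ends of the path at B3LYP-D3(BJ)/def2-SVP in the gas phase. This step's reaction energy is better taken from ωB97M-V/def2-TZVP, which on the same geometries gives +4.5 kcal/mol.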